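Two bonds have to be made in `O=[C:4]=[C:6](Cl)Cl.C[Si](C)(C)C[C:7]#[C:5]C(F)(F)F>>C[Si](C)(C)C[C:7]1=[C:5](C(F)(F)F)[C:6](Cl)(Cl)[C:4]1=O`: C6-C5 and C4-C7. C6-C4, the carbon-carbon double bond of the first reactant, drops to a single bond. C7-C5 is drawn as a triple bond in the alkyne and as a double bond in the product. C4 is the carbon that carries the oxygen, and it keeps that oxygen as a ring carbonyl group. C6 carries both chlorine atoms. In the alkyne, C5 bears the trifluoromethyl group, and C7 bears the methylene group that leads on to the trimethylsilyl group. C6 ends up bonded to C5 and C4 to C7, so a ring of four carbon atoms closes: C4, C6, C5, C7. The step drawn here, read from left to right, is a [2+2] cycloaddition of a ketene with an alkyne to a cyclobutenone.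

The drawn structures tell which bonds change, and they carry no energy. The saddle point of this step and the minima on both sides were optimised at B3LYP-D3(BJ)/def2-SVP, and every other level named below is a single point on those geometries. How high is the barrier at the level of the optimisation? How far from that number do the barriers at the other levels lie, first with another functional on the same basis set, then with another basis set under the same functional?

The setting, unless another is named: electronic energy, B3LYP-D3(BJ)/def2-SVP, the gas phase, with a barrier measured from the complex of the two partners. For the saddle point of the ring closure, the calculation arrives at a 20.6 kcal/mol barrier in electronic energy above the complex of the two partners at B3LYP-D3(BJ)/def2-SVP in the gas phase. The step as a whole comes with a reaction energy of -54.3 kcal/mol in electronic energy between the minima at the two ends of the path at B3LYP-D3(BJ)/def2-SVP in the gas phase.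

Two levels that keep the basis set and change the functional come next. The first returns a 22.1 kcal/mol barrier in electronic energy above the complex of the two partners at B3LYP/def2-SVP//B3LYP-D3(BJ)/def2-SVP in the gas phase. For the whole step it gives a reaction energy of -51.9 kcal/mol in electronic energy between the minima at the two ends of the path at B3LYP/def2-SVP//B3LYP-D3(BJ)/def2-SVP in the gas phase. Set against B3LYP-D3(BJ)/def2-SVP, B3LYP/def2-SVP//B3LYP-D3(BJ)/def2-SVP raises the barrier, counted from the complex of the two partners, by 1.5 kcal/mol; both barriers are in electronic energy in the gas phase.

The second yields a 22.8 kcal/mol barrier in electronic energy above the complex of the two partners at ωB97X-D/def2-SVP//B3LYP-D3(BJ)/def2-SVP in the gas phase. The step as a whole then carries a reaction energy of -60.8 kcal/mol in electronic energy between the minima at the two ends of the path at ωB97X-D/def2-SVP//B3LYP-D3(BJ)/def2-SVP in the gas phase. Set against B3LYP-D3(BJ)/def2-SVP, ωB97X-D/def2-SVP//B3LYP-D3(BJ)/def2-SVP raises the barrier, counted from the complex of the two partners, by 2.2 kcal/mol; both barriers are in electronic energy in the gas phase.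

One change of basis set remains, with the functional of the optimisation kept. The saddle point now stands at a 22.0 kcal/mol barrier in electronic energy above the complex of the two partners at B3LYP-D3(BJ)/def2-TZVP//B3LYP-D3(BJ)/def2-SVP in the gas phase. Across the whole step the calculation has a reaction energy of -48.0 kcal/mol in electronic energy between the minima at the two ends of the path at B3LYP-D3(BJ)/def2-TZVP//B3LYP-D3(BJ)/def2-SVP in the gas phase. Set against B3LYP-D3(BJ)/def2-SVP, B3LYP-D3(BJ)/def2-TZVP//B3LYP-D3(BJ)/def2-SVP raises the barrier, counted from the complex of the two partners, by 1.4 kcal/mol; both barriers are in electronic energy in the gas phase.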